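Which groups sit at the reacting atoms? The step as drawn is `c1ccc([CH:3]=[N+:4]=[N-:1])cc1.C[C:7]1=[CH:5]C(=O)OC1=O>>C[C@:7]12C(=O)OC(=O)[C@H:5]1[N:1]=[N:4][C@H:3]2c1ccccc1`.

As drawn, from left to right, this step is a 1,3-dipolar cycloaddition of a diazo compound to an alkene.

What are the two molecules on the left? The first, `c1ccc([CH:3]=[N+:4]=[N-:1])cc1`, is phenyldiazomethane. Its C3 carries a phenyl ring and one hydrogen and is double-bonded to N4, the central nitrogen, which has the formal positive charge. The terminal nitrogen, N1, has the formal negative charge. The second, `C[C:7]1=[CH:5]C(=O)OC1=O`, is methylmaleic anhydride, a five-membered ring of C5, C7, two carbonyl carbons and one oxygen. C7 carries the methyl group and C5 carries one hydrogen; each is bonded to one carbonyl carbon of the ring, and C7-C5 is the ring's carbon-carbon double bond.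

What stands on the right? The product, `C[C@:7]12C(=O)OC(=O)[C@H:5]1[N:1]=[N:4][C@H:3]2c1ccccc1`, is one neutral molecule with two five-membered rings that share C5 and C7. One is the anhydride ring. The other consists of C3, N4, N1, C5 and C7, with a double bond between the two nitrogens.

Which bonds are new, and which lose a double bond? C3-C7 forms and N1-C5 forms. C3-N4 drops to a single bond, and C7-C5 drops to a single bond.

What sits at the new bonds? The phenyl-bearing C3 is joined to the methyl-bearing C7, and N1 is joined to the hydrogen-bearing C5. C7 now has four carbon neighbours: the methyl carbon, a carbonyl carbon, C5 and C3. C3, C5 and C7 are each drawn as a stereocentre with a specified configuration.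

A reaction energy is the difference between the separate, relaxed molecules of the two sides; one set of geometries, optimised at B3LYP-D3(BJ)/def2-SVP, serves both levels; the comparison is of electronic energies in the gas phase.

From M06-2X/def2-TZVP to ωB97M-V/def2-TZVP this step's reaction energy goes from -22.4 kcal/mol to -28.4 kcal/mol; the shift is -6.0 kcal/mol.

Among the 719 steps counted for this class, the same change of level shifts the reaction energy by -4.3 kcal/mol in the median, by -4.9 kcal/mol to -3.6 kcal/mol in eight of ten; this step, one of those counted, lies under that span.

On a further step of the class, the estimate of the reaction energy at ωB97M-V/def2-TZVP is the value at M06-2X/def2-TZVP less 4.3 kcal/mol, allowing 0.7 kcal/mol, that span's farthest reach from its median; the margin is on the shift between the two levels alone, not on how accurate either level is.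

Applied to this step, the rule turns -22.4 kcal/mol into -26.7 kcal/mol (less 4.3 kcal/mol), where ωB97M-V/def2-TZVP gives -28.4 kcal/mol, 1.7 kcal/mol away, outside the margin.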